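`C[S@:4](=[O:1])[C@@:7](C)(CC1CCC1)[CH3:5]`

The question is what barrier and what reaction energy each level gives for this step, and how far each barrier differs from the barrier at the level of the geometries.

Sulfur S4 carries the oxygen O1 and a methyl group, and it is bonded to C7. Besides S4, C7 bears the methyl carbon C5, a second methyl group and a methylene link. That link ends in a four-membered carbon ring. The hydrogen H5 sits on C5, next to the carbon that holds the sulfur.

The step as drawn is `C[S@:4](=[O:1])[C@@:7](C)(CC1CCC1)[CH3:5]>>C[S:4][OH:1].C[C:7](CC1CCC1)=[CH2:5]`.

As drawn, from left to right, this step is a sulfoxide syn elimination.

Reading the two sides against each other, H5-C5 breaks, H5-O1 forms and C7-S4 breaks, and C5-C7 rises to a double bond while S4-O1 drops to a single bond. On the right, S4 still carries its methyl group, and O1 now holds the former H5. The other product contains C5, C7 and the four-membered ring.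

The saddle point and the minima on both sides were optimised at B3LYP-D3(BJ)/def2-SVP, and every other level is a single point on those geometries. What barrier belongs to the level of the optimisation, and what do the three other levels give for the same saddle point?

For the energies that come now, unless the sentence names something else, read every energy as electronic energy at B3LYP-D3(BJ)/def2-SVP in the gas phase and every barrier as measured from the reactant at its lowest located minimum. For the step as drawn, the calculation gives a 23.0 kcal/mol barrier above the reactant at its lowest located minimum, in electronic energy at B3LYP-D3(BJ)/def2-SVP in the gas phase. The first single point yields a 24.1 kcal/mol barrier above the reactant at its lowest located minimum, in electronic energy at B3LYP/6-31G(d)//B3LYP-D3(BJ)/def2-SVP in the gas phase. The second has the basis set of the first and yields a 26.0 kcal/mol barrier above the reactant at its lowest located minimum, in electronic energy at B3LYP-D3(BJ)/6-31G(d)//B3LYP-D3(BJ)/def2-SVP in the gas phase. The third has the basis set of the optimisation, and with it the saddle point stands at a 25.6 kcal/mol barrier above the reactant at its lowest located minimum, in electronic energy at PBE0-D3(BJ)/def2-SVP//B3LYP-D3(BJ)/def2-SVP in the gas phase.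

What separates the two ends of the step? The level of the optimisation assigns it a reaction energy that comes to 13.4 kcal/mol between the separate, relaxed molecules of the two sides, in electronic energy at B3LYP-D3(BJ)/def2-SVP in the gas phase. The first single point assigns it a reaction energy that comes to 6.7 kcal/mol between the separate, relaxed molecules of the two sides, in electronic energy at B3LYP/6-31G(d)//B3LYP-D3(BJ)/def2-SVP in the gas phase. For the second, the step has a reaction energy that comes to 16.5 kcal/mol between the separate, relaxed molecules of the two sides, in electronic energy at B3LYP-D3(BJ)/6-31G(d)//B3LYP-D3(BJ)/def2-SVP in the gas phase. For the third, it has a reaction energy that comes to 17.8 kcal/mol between the separate, relaxed molecules of the two sides, in electronic energy at PBE0-D3(BJ)/def2-SVP//B3LYP-D3(BJ)/def2-SVP in the gas phase.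

How large is the difference between each single-point barrier and the barrier at the level of the geometries? For the first single point, from B3LYP-D3(BJ)/def2-SVP to B3LYP/6-31G(d)//B3LYP-D3(BJ)/def2-SVP the barrier, counted from the reactant at its lowest located minimum, rises by 1.1 kcal/mol; both barriers are in electronic energy in the gas phase. For the second, from B3LYP-D3(BJ)/def2-SVP to B3LYP-D3(BJ)/6-31G(d)//B3LYP-D3(BJ)/def2-SVP the barrier, counted from the reactant at its lowest located minimum, rises by 3.0 kcal/mol; both barriers are in electronic energy in the gas phase. For the third, from B3LYP-D3(BJ)/def2-SVP to PBE0-D3(BJ)/def2-SVP//B3LYP-D3(BJ)/def2-SVP the barrier, counted from the reactant at its lowest located minimum, rises by 2.6 kcal/mol; both barriers are in electronic energy in the gas phase. Outside that comparison, ωB97M-V/def2-TZVP, which benchmarks usually find more accurate, gives this step a barrier of 34.7 kcal/mol and a reaction energy of +18.4 kcal/mol on the same geometries.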